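A: The bonds to name in `N([C@H]1[C@H]2CC[C@@H]([CH:8]1)CC2)c1c(=O)n(C)cc(n1)-c1c2cc(F)cnc2[nH]c1.[CH2:5]=[CH:2]C(OC)=O>>C1C[C@H]2[C@@H]([C@@H:8]([CH2:5][CH:2]C(OC)=O)[C@@H]1CC2)Nc1c(n(cc(n1)-c1c[nH]c2c1cc(F)cn2)C)=O` are C8-C5 and C5-C2. C8-C5 forms, and C5-C2 falls to a single bond; no drawn bond breaks.

B: What sits on the reacting atoms?

A: C8 is a ring carbon of the bicyclic frame, with one hydrogen and an unpaired electron, next to the ring carbon that carries the amino nitrogen. That nitrogen links the frame to a six-membered ring with two nitrogens and a carbonyl group. C5 is the methylene end of the methyl acrylate, and C2, its alkene partner, carries the ester group.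

B: Does the ester group stand on the carbon that receives the new bond?

A: It stands on C2, and the new bond goes to C5. In the product, C2 has one hydrogen and the unpaired electron, beside the ester group.

A: The step is an attack of a carbon radical on an alkene with an acceptor group.

B: How long is the forming bond at the saddle point?

A: The saddle point shows C8-C5 of length 2.31 Å at the saddle point, set beside a C8-C5 separation of 1.54 Å in the path's last minimum.

B: And the alkene bond, C5-C2?

A: Side by side, the computed structures have C5-C2 of length 1.33 Å at the reactant end of the path, C5-C2 measuring 1.35 Å at the saddle point and C5-C2 measuring 1.49 Å at the product end of the path.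

B: How high does the barrier lie?

A: For the energies, the scale is gas-phase free energy (298 K and 1 atm, Grimme's treatment of low modes), from the complex of both partners. The origin of both energies and geometries is OrbMol v2, which is a neural network potential. This step has a 9.6 kcal/mol barrier. The start is one located arrangement of the partners, in one conformer, which need not be the lowest.

B: And the energy balance between the two sides?

A: The computation gives a -20.0 kcal/mol reaction energy from one end of the path to the other. The potential was fitted to ωB97M-V with def2-TZVPD.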